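`Fc1c(F)c(F)c([N:7]=[N+:4]=[N-:1])c(F)c1F.C[C:3](C)=[CH:6]OC(F)(F)F`

Both reactions start from the same azide, `[N-:1]=[N+:4]=[N:7]c1c(F)c(F)c(F)c(F)c1F`, and both use an alkene with the same core: C3 carries two methyl groups, and C6 carries one hydrogen and one other group. The azide has three nitrogens in a row. N7 carries the ring with its five fluorines, N4 stands in the middle and N1 sits at the end. Here is the reaction for one member: `Fc1c(F)c(F)c([N:7]=[N+:4]=[N-:1])c(F)c1F.C[C:3](C)=[CH:6]OC(F)(F)F>>C[C:3]1(C)[N:1]=[N:4][N:7](c2c(F)c(F)c(F)c(F)c2F)[C@H:6]1OC(F)(F)F`.

Two bonds form: N7 joins C6, and N1 joins C3. These four atoms and N4 make up the five-membered ring of the product. C6-C3 drops to a single bond, and N7-N4 drops to a single bond.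

The one difference is the group on C6. In one member it is trifluoromethoxy, `C[C:3](C)=[CH:6]OC(F)(F)F`, joined to C6 through oxygen. In the other it is cyanomethyl, `C[C:3](C)=[CH:6]CC#N`, joined to C6 through a methylene carbon, with the cyano group at its far end. The change therefore sits directly on a reacting atom: C6 is one end of the new bond to N7.

That leaves some plain questions for anyone planning this pair of reactions. What does swapping the group do to the barrier? At the transition state, how far has the new bond at C6 come in each member, and how far has N1-C3 come at the other end of the alkene? What charge sits on C6? And where does each reaction end in energy?

Start with the barrier. For the energies, unless the sentence names something else, read every energy as electronic energy at ωB97M-V/def2-TZVP on geometries from B3LYP-D3(BJ)/def2-SVP in the gas phase and every barrier as measured from the separated molecules. In the calculation, going from the cyanomethyl member to the trifluoromethoxy member raises the barrier in electronic energy above the separated molecules at ωB97M-V/def2-TZVP//B3LYP-D3(BJ)/def2-SVP in the gas phase by 1.4 kcal/mol, from 17.2 kcal/mol to 18.6 kcal/mol.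

Now the two transition states, side by side. The bond orders are of Wiberg's kind, in the IAO basis and the charges are IAO charges, at B3LYP-D3(BJ)/def2-SVP. As for their position on the path, the transition state is early in both members. The group stands on C6. The bond to look at is N7-C6, then N1-C3, along with the atoms at their ends. The two members are about the same in the share of its change in bond order that N7-C6 has made, the share of its change in bond order that N1-C3 has made, the charge on N7, the charge on N1 and the charge on C3, all at the transition state.

Next comes the atom that carries the group. On that carbon, the charge on C6 at the transition state of the cyanomethyl member, -0.09 e, is more negative than that at the transition state of the trifluoromethoxy member, 0.06 e.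

Then the end of the step, where each member has closed its ring. The calculation finds that the reaction energy in electronic energy between the separate, relaxed molecules of the two sides at ωB97M-V/def2-TZVP//B3LYP-D3(BJ)/def2-SVP in the gas phase for the cyanomethyl member, -33.8 kcal/mol, is higher than that for the trifluoromethoxy member, -36.1 kcal/mol.

Back to the barriers for a final look. Computed with the method used for the geometries, the barrier in electronic energy above the separated molecules at B3LYP-D3(BJ)/def2-SVP in the gas phase for the cyanomethyl member, 10.3 kcal/mol, is lower than that for the trifluoromethoxy member, 12.3 kcal/mol.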